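Start with the groups on the reacting atoms, which you can read off `CC(=O)O[C@H:2]1[CH:1]=[C:8](C)[O:4]1>>CC(=O)O/[CH:2]=[CH:1]/[C:8](C)=[O:4]`. As drawn, from left to right, this step is a four-electron ring opening of a 2H-oxete. What sits where in the reactant? The ring has four atoms: C2, C1, C8 and O4. C2 is the stereocentre, and it carries an acetoxy group and one hydrogen. Its neighbour C1 carries one hydrogen. C8 carries a methyl group and is joined to O4, the ring oxygen. And which bonds change? O4-C2 breaks, and that opens the ring. C8-C1 drops to a single bond. C1-C2 rises to a double bond, and O4-C8 rises to a double bond as well. What do you have on the right? C2 is now an alkene carbon bearing the acetoxy group, and C8 is the carbonyl carbon of a methyl ketone. All barriers rest on electronic energies from B3LYP-D3(BJ)/def2-SVP; a solvent model enters by single points alone, on the geometries optimised in the gas phase; barriers are heights above the reactant at its lowest located minimum. From the gas phase to a conductor-like polarizable continuum model of acetonitrile this step's barrier goes from 17.2 kcal/mol to 16.3 kcal/mol: the change of medium shifts the barrier by -0.9 kcal/mol. Among the steps counted for the class, 318 in all, the barrier shifts by a median of -1.7 kcal/mol, in eight of ten steps by -2.4 kcal/mol to -0.8 kcal/mol; this step belongs to those counted and lies within that span. As for a further step of this class, take 1.7 kcal/mol off the value in the gas phase, and the result estimates that step's barrier in the conductor-like model of acetonitrile, in most cases within 0.9 kcal/mol (so far does the span reach from its median); the margin is as wide as the shift scatters in the class and says nothing of a model's accuracy; more than half of the median shift is margin here (0.9 kcal/mol of 1.7 kcal/mol): the direction carries to a further step, the size much less so. This step's barrier by the rule is 17.2 kcal/mol less 1.7 kcal/mol, which is 15.5 kcal/mol; the calculation in the conductor-like model of acetonitrile gives 16.3 kcal/mol; the two lie 0.8 kcal/mol apart, inside the margin; had nothing been taken off, 0.9 kcal/mol would lie between the two.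

How often such an estimate holds was counted on some computed cases of the class; for further cases it may hold less often.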